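Two bonds have to break in `C[n:9]1[n:2][n:8][c:7](CC2CCCC2)[n:5]1>>C[N-:9][N+:5]#[C:7]CC1CCCC1.[N:2]#[N:8]`: C7-N8 and N9-N2. The step drawn here, read from left to right, is a loss of dinitrogen from a 2-substituted tetrazole to a nitrile imine.

Does a bond form between atoms that start apart? None does, as drawn.

What is the starting molecule? The tetrazole `C[n:9]1[n:2][n:8][c:7](CC2CCCC2)[n:5]1` is a five-membered ring of four nitrogens and one carbon. Going round it, the atoms run N9, N2, N8, C7, N5, and N5 closes back onto N9. N9 carries a methyl group. C7 carries a methylene group, and that methylene is joined to a cyclopentane ring.

Which atoms make up the small product? N2 and N8, neighbours in the ring, form the dinitrogen `[N:2]#[N:8]`, where N2-N8 is drawn as a triple bond.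

What do the remaining ring atoms become? They form the open chain of the nitrile imine `C[N-:9][N+:5]#[C:7]CC1CCCC1`, with C7, N5 and N9 in a row. C7-N5 is drawn there as a triple bond. N5 bears a formal positive charge, and N9 a formal negative charge.

Barriers are heights above the reactant at its lowest located minimum; one level serves throughout, B3LYP-D3(BJ)/def2-SVP, and the energies are electronic; every structure stays as optimised in the gas phase; a solvent model changes the energy alone. This step has a barrier of 46.4 kcal/mol in a conductor-like polarizable continuum model of acetonitrile and one of 46.8 kcal/mol in the SMD (solvation model based on density) continuum model of acetonitrile; that makes a shift of +0.4 kcal/mol. Looking at all 274 counted steps of this class, the same change of model shifts the barrier by +1.1 kcal/mol in the median, and by +0.7 kcal/mol to +1.3 kcal/mol in eight of ten; this step is one of the counted; it lies below that span. Should a further step of the class come up, add 1.1 kcal/mol to the value in the conductor-like model of acetonitrile, and the result estimates that step's barrier in the SMD model of acetonitrile, in most cases within 0.4 kcal/mol, the span's greatest distance from the median; no error of a continuum model is in that margin, only the spread of the shift. On the present step 46.4 kcal/mol plus 1.1 kcal/mol comes out at 47.5 kcal/mol; the calculation in the SMD model of acetonitrile gives 46.8 kcal/mol, a distance of 0.7 kcal/mol, outside the margin; had nothing been added, only 0.4 kcal/mol would lie between the two: this step is served better without the rule.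

How often such an estimate holds was counted on some computed cases of the class; for further cases it may hold less often.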